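`C=C/[CH:8]=[N+:2](/C)[O-:6].C[C:7](C)=[CH:4]CC#N`

The ring to watch: at the saddle point the reacting atoms C8, N2, O6, C4 and C7 form a ring of five atoms, and the step as drawn is `C=C/[CH:8]=[N+:2](/C)[O-:6].C[C:7](C)=[CH:4]CC#N>>C=C[C@@H:8]1[N:2](C)[O:6][C@@H:4](CC#N)[C:7]1(C)C`.

As drawn, from left to right, this step is a 1,3-dipolar cycloaddition of a nitrone to an alkene.

Reading the drawing: in the nitrone, C8 carries the vinyl group and is double-bonded to N2, and N2 carries a methyl group and O6. In the alkene, C7 carries two methyl groups and is double-bonded to C4, which carries the cyanomethyl group. Two bonds form, C8-C7 and O6-C4. C8-N2 drops to a single bond, and C7-C4 drops to a single bond. The saddle point is endo, with cyanomethyl as the reference group.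

That saddle point and the minima on both sides were optimised at B3LYP-D3(BJ)/def2-SVP, and every other level in these notes is a single point on those structures. Open questions for later me: how high is the barrier at each level, what is the reaction energy at each, and how far does each barrier lie from the value at the level of the geometry?

The setting, unless another is named: electronic energy, B3LYP-D3(BJ)/def2-SVP, the gas phase, with a barrier measured from the separated molecules. The optimisation level itself gives a barrier of 15.1 kcal/mol at B3LYP-D3(BJ)/def2-SVP in the gas phase, in electronic energy, above the separated molecules. Single-point energies supply the other values, and the series opens with a barrier of 15.8 kcal/mol at M06-2X/6-31G(d)//B3LYP-D3(BJ)/def2-SVP in the gas phase, in electronic energy, above the separated molecules. The third value is a barrier of 20.4 kcal/mol at ωB97X-D/6-311+G(d,p)//B3LYP-D3(BJ)/def2-SVP in the gas phase, in electronic energy, above the separated molecules. The fourth value has the functional of the third with another basis set: a barrier of 22.9 kcal/mol at ωB97X-D/def2-TZVP//B3LYP-D3(BJ)/def2-SVP in the gas phase, in electronic energy, above the separated molecules.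

Now the reaction energies, in the same order of levels, for the two reactants going to the ring product. The level of the geometry assigns the step a -24.4 kcal/mol reaction energy at B3LYP-D3(BJ)/def2-SVP in the gas phase, in electronic energy, between the separate, relaxed molecules of the two sides. The first single point has a -36.2 kcal/mol reaction energy at M06-2X/6-31G(d)//B3LYP-D3(BJ)/def2-SVP in the gas phase, in electronic energy, between the separate, relaxed molecules of the two sides. The next one delivers a -28.9 kcal/mol reaction energy at ωB97X-D/6-311+G(d,p)//B3LYP-D3(BJ)/def2-SVP in the gas phase, in electronic energy, between the separate, relaxed molecules of the two sides. The series ends on a -26.7 kcal/mol reaction energy at ωB97X-D/def2-TZVP//B3LYP-D3(BJ)/def2-SVP in the gas phase, in electronic energy, between the separate, relaxed molecules of the two sides.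

Back to the barriers, this time as shifts against the level of the geometry, one single point at a time. For the first single point, in electronic energy in the gas phase, the change from B3LYP-D3(BJ)/def2-SVP to M06-2X/6-31G(d)//B3LYP-D3(BJ)/def2-SVP moves the barrier, counted from the separated molecules, by 0.7 kcal/mol: the two values count as about the same. For the second, in electronic energy in the gas phase, the change from B3LYP-D3(BJ)/def2-SVP to ωB97X-D/6-311+G(d,p)//B3LYP-D3(BJ)/def2-SVP raises the barrier, counted from the separated molecules, by 5.3 kcal/mol. For the third, in electronic energy in the gas phase, the change from B3LYP-D3(BJ)/def2-SVP to ωB97X-D/def2-TZVP//B3LYP-D3(BJ)/def2-SVP raises the barrier, counted from the separated molecules, by 7.8 kcal/mol.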